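Student: An alcohol meets an imine in this step. Which bonds change between which atoms, and what margin belongs on the barrier of a further step of the same class?

Tutor: Start with the groups at the reacting atoms, as they stand in `CCC[CH2:7][OH:1].COC[N:9]=[CH2:2]>>CCC[CH:7]=[O:1].COC[NH:9][CH3:2]`. The step drawn here, read from left to right, is an uncatalysed transfer of two hydrogens from an alcohol to an imine. The alcohol is `CCC[CH2:7][OH:1]`: C7 carries a propyl chain, O1 with its hydrogen H1, and H7 among its own hydrogens. The imine, `[CH2:2]=[N:9]COC`, has a methylene end at C2, double-bonded to N9, and N9 bears a methoxymethyl group and no hydrogen. The methylene carbon of that group is bonded to N9 and to an ether oxygen, which carries a methyl group. H7 passes from C7 to C2: the H7-C7 bond breaks and the H7-C2 bond forms. H1 passes from O1 to N9: the O1-H1 bond breaks and the H1-N9 bond forms. C7-O1 rises to a double bond in butanal, `CCC[CH:7]=[O:1]`. C2-N9 drops to a single bond in the amine `[CH3:2][NH:9]COC`, where C2 is a methyl carbon and N9 bears the former H1.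

Every barrier here is an electronic energy at B3LYP-D3(BJ)/def2-SVP; no structure was relaxed in a solvent model: each such model acts on the gas-phase geometries as they are; as its zero a barrier has the separated molecules. For this step a barrier of 17.0 kcal/mol in the gas phase stands beside one of 18.7 kcal/mol in a conductor-like polarizable continuum model of acetonitrile, a shift of +1.7 kcal/mol with the change of medium. Across the 167 steps counted in this class, the same change of medium shifts the barrier by +1.3 kcal/mol in the median, and by +0.6 kcal/mol to +1.9 kcal/mol in eight of ten; this step, itself counted, lies within that span. As for a further step of this class, its barrier in the gas phase plus 1.3 kcal/mol stands for the one in the conductor-like model of acetonitrile, plus or minus 0.7 kcal/mol, the farthest that the span runs from its median; no error of a continuum model is in that margin, only the spread of the shift; more than half of the median shift is margin here (0.7 kcal/mol of 1.3 kcal/mol): the direction carries to a further step, the size much less so. Taking this step as the case, 17.0 kcal/mol plus 1.3 kcal/mol is 18.3 kcal/mol; in the conductor-like model of acetonitrile the calculation finds 18.7 kcal/mol; the two lie 0.4 kcal/mol apart, inside the margin; without the 1.3 kcal/mol of the rule the gap is 1.7 kcal/mol. This step's gas-phase barrier is better taken from ωB97M-V/def2-TZVP, which on the same geometries gives 27.9 kcal/mol.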